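The question is what transition state and what barrier belong to the step `O=[S@@:8]1[CH2:6][CH:5]=[CH:7][C@H:3](c2ccccc2Cl)[O:1]1>>O=[S:8]=[O:1].Clc1ccccc1/[CH:3]=[CH:7]/[CH:5]=[CH2:6]`.

The forecaster reasoned that the ring should open in a single pericyclic event. The step drawn here, read from left to right, is a retro-hetero-Diels-Alder loss of sulfur dioxide from a sultine to a diene. The drawn ring runs O1, S8, C6, C5, C7, C3 and back to O1, six members in all. C3 is the benzylic carbon, bonded to O1 and C7, and it carries the chlorophenyl group. C6 is the ring's methylene carbon, bonded to S8 and C5. C5 and C7 share the ring double bond, and S8 carries the exocyclic oxygen. Two bonds break, C3-O1 and C6-S8. C6-C5 rises to a double bond and C7-C3 rises to a double bond, while C5-C7 drops to a single bond and O1-S8 rises to a double bond. On the right stand two molecules, sulfur dioxide and the diene, whose chain runs C3, C7, C5, C6 with the aryl ring on C3.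

The forecaster expected the two breaking bonds to behave differently at the saddle point. It reasoned that the aryl ring would assist the loss of oxygen from the benzylic carbon. The forecaster judged the carbon-oxygen bond to be the stronger and shorter of the two in the reactant, so C3-O1 should stay the shorter of the two at the saddle point. It thought the carbon-sulfur bond weaker and longer to begin with, and it assumed that sulfur would accept partial bonding at long range. The forecaster concluded that C6-S8 would be appreciably longer at the saddle point. The forecaster expected a step slightly uphill in electronic energy, so the transition state should be neither clearly early nor clearly late; it concluded that the transition state would be central. The forecaster reasoned that conjugation of the product diene with the aryl ring would ease the extrusion, and it inferred a barrier height from that.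

The bond lengths are the place to begin. What does the carbon-sulfur bond do on the way to the saddle point? The calculation starts from a C6-S8 distance of 1.85 Å at the reactant end of the path and reaches a C6-S8 distance of 2.18 Å at the transition state. The forecast of 2.45 Å for C6-S8 was 0.27 Å too long. And the carbon-oxygen bond? The optimised structures have a C3-O1 distance of 1.44 Å at the reactant end of the path and then a C3-O1 distance of 1.96 Å at the transition state. The forecast of 2.05 Å for C3-O1 was 0.09 Å too long, which counts as a hit.

How far has the electronic structure moved at that point? The charges are IAO charges and the bond orders are of Wiberg's kind, in the IAO basis, at B3LYP-D3(BJ)/def2-SVP. At one end of the breaking carbon-oxygen bond, O1 carries -0.57 e on O1 at the reactant end of the path and then -0.69 e on O1 at the transition state. At its other end, C3 carries 0.07 e on C3 at the reactant end of the path and then 0.02 e on C3 at the transition state. Sulfur has 1.25 e on S8 at the reactant end of the path and then 1.28 e on S8 at the transition state. For the two breaking bonds, the bond order of C3-O1 at the transition state, 0.41, is smaller than that of C6-S8, 0.48. Along the carbon chain the saddle point shows a C6-C5 bond order of 1.30 at the transition state, a C7-C3 bond order of 1.31 and a C5-C7 bond order of 1.53. The ring link between oxygen and sulfur has an O1-S8 bond order of 1.07. C6-S8 has covered 45% of the way to its product bond order, and C3-O1 has covered 57% of the way to its product bond order. The two breaking bonds have made 51% of their change in bond order on average. The blind forecast that the transition state would be central holds: the transition state is central. Along the path the bonds change in one stage.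

What remains is the height of the climb. What follows is electronic energy at ωB97M-V/def2-TZVP on geometries from B3LYP-D3(BJ)/def2-SVP in the gas phase wherever nothing else is named, with each barrier counted from the minimum at the reactant end of the path. The two ends of the path are linked by a 2.8 kcal/mol reaction energy in electronic energy between the minima at the two ends of the path at ωB97M-V/def2-TZVP//B3LYP-D3(BJ)/def2-SVP in the gas phase. How does a continuum medium act on the barrier? Going from the gas phase to a conductor-like polarizable continuum model of toluene at B3LYP-D3(BJ)/def2-SVP, in electronic energy, moves the barrier, counted from the reactant at its lowest located minimum, by 0.4 kcal/mol, which counts as about the same. Going from the gas phase to a conductor-like polarizable continuum model of acetonitrile at B3LYP-D3(BJ)/def2-SVP, in electronic energy, moves the barrier, counted from the reactant at its lowest located minimum, by 0.7 kcal/mol, which counts as about the same. The choice of method is the last thing to vary. Keeping the structures of the saddle point and of the minima on both sides as B3LYP-D3(BJ)/def2-SVP gave them, the barrier in electronic energy above the minimum at the reactant end of the path in the gas phase is 16.7 kcal/mol at B3LYP-D3(BJ)/def2-SVP, 22.4 kcal/mol at M06-2X/6-311+G(d,p), 21.4 kcal/mol at PBE0-D3(BJ)/def2-SVP, 20.3 kcal/mol at ωB97X-D/6-311+G(d,p) and 20.0 kcal/mol at ωB97M-V/def2-TZVP. The blind forecast of 27.0 kcal/mol for the barrier in electronic energy above the minimum at the reactant end of the path at ωB97M-V/def2-TZVP//B3LYP-D3(BJ)/def2-SVP in the gas phase was 7.0 kcal/mol too high.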